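Two bonds have to be made in `FC(F)(F)[C:1]#[N+:7][N-:9]c1ccccc1.c1coc([CH:6]=[O:3])n1>>FC(F)(F)[C:1]1=[N:7][N:9](c2ccccc2)[C@H:6](c2ncco2)[O:3]1`: C1-O3 and N9-C6. On the left, C1 carries the trifluoromethyl group and is joined by a triple bond to N7, which bears the formal positive charge; N9 bears the formal negative charge and the phenyl group. The other molecule offers the aldehyde carbon C6, attached to an oxazole ring, with its double bond to O3. In the product, O3-C6 drops to a single bond, C1-N7 is drawn as a double bond, and C1, N7, N9, C6 and O3 make up a ring of five atoms that carries no formal charges.

The step drawn here, read from left to right, is a 1,3-dipolar cycloaddition of a nitrile imine to a carbonyl group.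

Several questions stand open before any number. How high is the saddle point of this step? What becomes of that height when the bare electronic energy gives way to other kinds of energy? And what becomes of it when the count begins somewhere else?

Unless something else is named, an energy here is an electronic energy at ωB97M-V/def2-TZVP on geometries from B3LYP-D3(BJ)/def2-SVP in the gas phase and a barrier is counted from the separated molecules. On that footing the calculation finds a 5.1 kcal/mol barrier in electronic energy above the separated molecules at ωB97M-V/def2-TZVP//B3LYP-D3(BJ)/def2-SVP in the gas phase. The next kind of energy brings in zero-point motion, and the step then shows a 5.7 kcal/mol barrier in electronic energy with zero-point energy above the separated molecules at ωB97M-V/def2-TZVP//B3LYP-D3(BJ)/def2-SVP in the gas phase. Enthalpy comes next, with a 5.5 kcal/mol barrier in enthalpy above the separated molecules at ωB97M-V/def2-TZVP//B3LYP-D3(BJ)/def2-SVP in the gas phase. The harmonic free energy gives an 18.1 kcal/mol barrier in free energy (harmonic, 1 atm) above the separated molecules at ωB97M-V/def2-TZVP//B3LYP-D3(BJ)/def2-SVP in the gas phase. The treatment of low modes is the next choice, and with it the step has a 19.6 kcal/mol barrier in free energy (low modes after Grimme, 1 atm) above the separated molecules at ωB97M-V/def2-TZVP//B3LYP-D3(BJ)/def2-SVP in the gas phase. For the shift itself, going from electronic energy to free energy (low modes after Grimme, 1 atm) at B3LYP-D3(BJ)/def2-SVP in the gas phase raises the barrier, counted from the separated molecules, by 14.5 kcal/mol.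

The standard state of a free energy of dissolved species is the reference concentration at which each species is counted, in place of a reference pressure. With that reference, the low-mode treatment gives a 17.7 kcal/mol barrier in free energy (low modes after Grimme, 1 M) above the separated molecules at ωB97M-V/def2-TZVP//B3LYP-D3(BJ)/def2-SVP in the gas phase. The harmonic treatment, on the same reference, gives a 16.2 kcal/mol barrier in free energy (harmonic, 1 M) above the separated molecules at ωB97M-V/def2-TZVP//B3LYP-D3(BJ)/def2-SVP in the gas phase.

All of these barriers begin at the separated molecules. The two partners also form a complex, and that minimum at the reactant end of the path offers a second zero. Counted from it, the step has an 11.4 kcal/mol barrier in electronic energy above the complex of the two partners at ωB97M-V/def2-TZVP//B3LYP-D3(BJ)/def2-SVP in the gas phase. Counted from the complex of the two partners the barrier in electronic energy at B3LYP-D3(BJ)/def2-SVP in the gas phase is 8.3 kcal/mol higher than counted from the separated molecules. Keep basis-set superposition in mind: with a double-zeta basis, partners that sit close use each other's basis functions, so the complex and the saddle point both come out a few kcal/mol too low relative to the separated molecules. From the same complex, the step shows a 12.5 kcal/mol barrier in free energy (low modes after Grimme, 1 atm) above the complex of the two partners at ωB97M-V/def2-TZVP//B3LYP-D3(BJ)/def2-SVP in the gas phase.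

Where does the step lead? The path ends in the ring of five atoms drawn on the right. The step has a reaction energy that comes to -50.7 kcal/mol in electronic energy between the minima at the two ends of the path at ωB97M-V/def2-TZVP//B3LYP-D3(BJ)/def2-SVP in the gas phase. The path also has a reaction energy that comes to -42.2 kcal/mol in electronic energy between the minima at the two ends of the path at B3LYP-D3(BJ)/def2-SVP in the gas phase.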